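At the reactant end of the path, before any bond has started to change, there are two separate molecules, and the step as drawn is `C/[N+:1]([CH2-:5])=[CH:3]/C#N.CO/[CH:7]=[CH:4]/C>>CO[C@@H:7]1[CH2:5][N:1](C)[C@@H:3](C#N)[C@H:4]1C`. As drawn, from left to right, this step is a 1,3-dipolar cycloaddition of an azomethine ylide to an alkene.

The ylide, `C/[N+:1]([CH2-:5])=[CH:3]/C#N`, offers three reacting atoms in a row: the methylene end C5, the nitrogen N1 and the carbon C3. As drawn, N1 carries the formal positive charge and C5 the formal negative charge, and the double bond runs from N1 to C3. Besides these two carbons, N1 bears one methyl group. C5 bears two hydrogens and nothing else. C3 bears one hydrogen and the cyano group, whose carbon stands directly on this reacting atom.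

The alkene, `CO/[CH:7]=[CH:4]/C`, offers the double bond C4-C7. C7 bears one hydrogen and the methoxy group, attached through its oxygen. C4 bears one hydrogen and a methyl group. Each end of the alkene therefore carries one substituent, with an oxygen on C7 and a carbon on C4.

The two molecules are joined at both ends of each. C3-C4 forms between the cyano-bearing end of the ylide and the methyl-bearing end of the alkene. C5-C7 forms between the methylene end of the ylide and the methoxy-bearing end of the alkene. C4-C7 drops to a single bond. All atoms of both reactants stand in the product as drawn, and nothing is lost from either molecule.

The product, `CO[C@@H:7]1[CH2:5][N:1](C)[C@@H:3](C#N)[C@H:4]1C`, is a pyrrolidine, a saturated five-membered ring with one nitrogen. Going round the ring, N1 is joined to C3, C3 to C4, C4 to C7, C7 to C5, and C5 to N1. All the bonds of this ring are single bonds. The formal charges of the ylide are absent from the product, where N1 is a neutral tertiary amine nitrogen. The substituents stay on the atoms that bore them: the methyl group on N1, the cyano group on C3, the methyl group on C4 and the methoxy group on C7. C3, C4 and C7 are drawn as stereocentres, and C5 is a ring methylene. In the calculation, the transition state of this step has the exo shape. Endo and exo go by the alkene's methyl group here, and not by its ether group.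

A bond's progress is the share made of its change in Wiberg bond order from end to end of the path; the energies, electronic, in the gas phase, at B3LYP-D3(BJ)/def2-SVP, count from the complex of the two partners. 10.4 kcal/mol up to the saddle point, -42.6 kcal/mol from end to end of the path. At the saddle point C3-C4 measures 2.55 Å (bond order 0.25) and C5-C7 measures 2.22 Å (bond order 0.36). The 258 steps of its class, computed alike, have a median of 27% for how far the two forming bonds have come at the saddle point, and eight of ten lie between 20% and 30%; here it is 31% on the mean: this step lies at the upper edge of that span. Of these steps the half with a reaction energy of -43.0 kcal/mol or under has its saddle points at a median of 26%, the other half at 27%: in this class the two halves do not part clearly; this step is of the less downhill half. Its class beside two others computed alike, in the order of their median reaction energies; each gives that median and the median of how far the bonds have come at the saddle points: this step's class, 258 steps: -43.0 kcal/mol, 27%; a transfer of two hydrogens from an amine borane to an imine, 36 steps: -19.1 kcal/mol, 38%; a [2+2] cycloreversion of a beta-lactone to a ketene and a carbonyl compound, 143 steps: +25.4 kcal/mol, 62%. For steps of this kind the more reliable ωB97M-V/def2-TZVP puts the reaction energy about 9 kcal/mol lower than B3LYP-D3(BJ)/def2-SVP does, which would make it about -52 kcal/mol for this step. At ωB97M-V/def2-TZVP the median reaction energy for this step's class would be about -52 kcal/mol in place of -43.0 kcal/mol.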